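`C[B:2](C)[C:3](C)(C)[C:4](c1ccco1)=[O:1]>>C[B:2](C)[O:1][C:4](c1ccco1)=[C:3](C)C`

`C[B:2](C)[C:3](C)(C)[C:4](C1CC1)=[O:1]>>C[B:2](C)[O:1][C:4](C1CC1)=[C:3](C)C`

Each of the two reactions drawn here, read from left to right, is a 1,3-shift of boron from carbon to oxygen in an alpha-boryl ketone.

Start with what stays the same in the 2-furyl member and the cyclopropyl member. Each reactant is a ketone with a dimethylboryl group on the carbon next to the carbonyl. Boron is B2, and it carries two methyl groups and is bonded to C3. C3 carries two methyl groups of its own and is bonded to the carbonyl carbon C4, and C4 is double-bonded to O1. In each reaction B2-O1 forms and B2-C3 breaks. In the same step C3-C4 rises to a double bond and C4-O1 drops to a single bond. The one group that differs sits on C4. That atom gains and loses no bond to a new partner, and it stands directly next to C3, which loses boron, and O1, which gains it. In the 2-furyl member the group is a five-membered ring of four carbons and one oxygen, joined through the carbon next to the ring oxygen. In the cyclopropyl member the group is a three-membered ring of carbons. The products are two boron enolates, with the dimethylboryl group on O1 and the ring group still on C4.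

Two barriers that lie 1.0 kcal/mol or less apart count as too close to call; every barrier below is an electronic energy in the gas phase; each structure is the one optimised at B3LYP-D3(BJ)/def2-SVP, whatever the level of its energy; both members' barriers are counted from the reactant at its lowest located minimum.

The 2-furyl member comes to a barrier of 10.6 kcal/mol at B3LYP-D3(BJ)/def2-SVP, the cyclopropyl member to one of 9.2 kcal/mol: the cyclopropyl member has the lower barrier, by 1.4 kcal/mol.

At ωB97M-V/def2-TZVP the barrier is 10.4 kcal/mol for the 2-furyl member and 8.6 kcal/mol for the cyclopropyl member: the two lie 1.8 kcal/mol apart, and the cyclopropyl member has the lower barrier.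

The change from B3LYP-D3(BJ)/def2-SVP to ωB97M-V/def2-TZVP moves the 2-furyl member's barrier by -0.2 kcal/mol and the cyclopropyl member's by -0.6 kcal/mol: the gap (the cyclopropyl member's barrier less the 2-furyl member's) goes from -1.4 kcal/mol to -1.8 kcal/mol and so moves by 0.4 kcal/mol.

Taking the counted pairs of the class together, 30 pairs of 35 reactions, the median size of a barrier's move is 1.3 kcal/mol, that of a gap's move 0.5 kcal/mol; 0.9 kcal/mol or less is the move of eight gaps in ten; of the 23 pairs whose gap is called at B3LYP-D3(BJ)/def2-SVP, the order at ωB97M-V/def2-TZVP is the same in 21, the reverse in none and too close to call in 2; this pair is among those counted.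

Where a further pair of the class comes in, the estimate of the gap at ωB97M-V/def2-TZVP is the gap at B3LYP-D3(BJ)/def2-SVP, to within 0.9 kcal/mol in eight cases of ten; a barrier by itself moves by 1.3 kcal/mol in the median, at least twice as far as a gap (0.5 kcal/mol); these numbers leave aside how near either level comes to the truth.

The gap of this pair moves by 0.4 kcal/mol, which lies within the 0.9 kcal/mol that covers eight cases of ten; and the order stands: the lower barrier is the cyclopropyl member's at B3LYP-D3(BJ)/def2-SVP and at ωB97M-V/def2-TZVP.

How often such an estimate holds was counted on some computed cases of the class; for further cases it may hold less often.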